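Let us begin with what the forecaster had in front of it. It could see the structures, the bonds that change, the level of theory and the medium. It could see no number from the calculation: no energy, no distance, no charge. So put yourself in the same seat and look at what is drawn.

The reactant `O=[C:9]1[CH2:6][CH:5](C2CC2)[CH2:2]1` is a four-membered ring that holds a carbonyl group and a cyclopropyl substituent. Walk round the ring with me. C9 carries the carbonyl oxygen, C6 and C2 are the methylene carbons joined to it, and C5 closes the ring between them and bears the cyclopropyl group. What comes out? Two molecules: the ketene `[CH2:6]=[C:9]=O`, built from the oxygen, C9 and C6, and the alkene `[CH2:2]=[CH:5]C1CC1`, built from C5, C2 and the cyclopropyl group. So C6-C5 breaks, C2-C9 breaks, C6-C9 rises to a double bond, and C5-C2 rises to a double bond as well. As drawn, from left to right, this step is a [2+2] cycloreversion of a cyclobutanone to a ketene and an alkene.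

What did the forecaster make of this drawing? The forecaster argued that the cyclopropyl group on C5 should stabilize a radical-like center there. The forecaster reasoned that C6-C5 would therefore stretch well ahead of C2-C9. It expected the bond next to the carbonyl to stretch more modestly. The forecaster reasoned that the cyclopropyl group should also lower the barrier somewhat. The forecaster judged the step endothermic and concluded that the transition state should sit late. The forecaster inferred a figure for the barrier and one for each of the two distances.

Now open the calculation. What follows is electronic energy at ωB97M-V/def2-TZVP on geometries from B3LYP-D3(BJ)/def2-SVP in the gas phase wherever nothing else is named, with each barrier counted from the reactant at its lowest located minimum. How much energy separates the two sides of the equation? The step comes with a reaction energy of 25.6 kcal/mol in electronic energy between the separate, relaxed molecules of the two sides at ωB97M-V/def2-TZVP//B3LYP-D3(BJ)/def2-SVP in the gas phase. And the climb to the saddle point? With the saddle point and the minima on both sides kept as optimised at B3LYP-D3(BJ)/def2-SVP, the barrier in electronic energy above the reactant at its lowest located minimum in the gas phase comes to 44.3 kcal/mol at B3LYP-D3(BJ)/def2-SVP, 40.3 kcal/mol at B3LYP-D3(BJ)/def2-TZVP, 47.4 kcal/mol at M06-2X/def2-TZVP, 50.2 kcal/mol at PBE0-D3(BJ)/def2-SVP and 50.0 kcal/mol at ωB97M-V/def2-TZVP. The blind forecast of 46.0 kcal/mol for the barrier in electronic energy above the reactant at its lowest located minimum at ωB97M-V/def2-TZVP//B3LYP-D3(BJ)/def2-SVP in the gas phase was 4.0 kcal/mol too low.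

You have the height, so what stands at the top? The saddle point carries a single imaginary frequency of 279i cm-1, and the path runs in one stage.

Take the bond to the cyclopropyl-bearing carbon now. The path opens with C6-C5 at 1.56 Å at the reactant end of the path and arrives at C6-C5 at 2.59 Å at the transition state. The forecast of 2.40 Å for C6-C5 was 0.19 Å too short.

Next, the bond to the carbonyl carbon. Here the path opens with C2-C9 at 1.53 Å at the reactant end of the path and arrives at C2-C9 at 1.69 Å at the transition state. The forecast of 1.95 Å for C2-C9 was 0.26 Å too long.

How do the two share the motion across the saddle point? Of the stretching of the two breaking bonds in the imaginary mode, C6-C5 makes up 45%.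

Distances are one ruler, and bond orders are another that you should read as well. Bond orders are Wiberg bond orders in the IAO basis and charges are IAO charges, at B3LYP-D3(BJ)/def2-SVP. The two bonds on their way out stand at a bond order of 0.28 for C6-C5 at the transition state and a bond order of 0.68 for C2-C9. The two that end up inside the ketene and the alkene stand at a bond order of 1.41 for C6-C9 and a bond order of 1.22 for C5-C2.

Where does the charge sit? Go round the four ring carbons one at a time. The methylene carbon bound for the ketene shows C6 with a charge of -0.32 e at the reactant end of the path and C6 with a charge of -0.42 e at the transition state. The cyclopropyl-bearing carbon shows C5 with a charge of -0.09 e at the reactant end of the path and C5 with a charge of 0.00 e at the transition state. The methylene carbon bound for the alkene shows C2 with a charge of -0.32 e at the reactant end of the path and C2 with a charge of -0.30 e at the transition state. The carbonyl carbon shows C9 with a charge of 0.39 e at the reactant end of the path and C9 with a charge of 0.33 e at the transition state.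

One question remains for you: how far along is the step at the top? C6-C5 has made 71% of its change in bond order, and C2-C9 has made 29% of its change in bond order. The two breaking bonds have made 50% of their change in bond order on average. The blind forecast that the transition state would be late does not hold: the transition state is central.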